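`FC(F)(F)C(F)(F)[CH:9]=[CH2:6].CC(C)[C:7](=[O:10])[O:3][OH:1]>>FC(F)(F)C(F)(F)[C@@H:9]1[CH2:6][O:1]1.CC(C)[C:7]([OH:10])=[O:3]`

`COC(=O)O[CH:9]=[CH2:6].CC(C)[C:7](=[O:10])[O:3][OH:1]>>COC(=O)O[C@H:9]1[CH2:6][O:1]1.CC(C)[C:7]([OH:10])=[O:3]`

Taken from left to right as drawn, the one reaction is an epoxidation of an alkene by a peracid (the Prilezhaev reaction) and so is the other.

A single group separates the two drawings: where the pentafluoroethyl member has a pentafluoroethyl group, the methoxycarbonyloxy member has a methoxycarbonyloxy group. The left-hand side of each reaction has an alkene with a methylene end, and a peracid that is the same in both. The right-hand side of each has an epoxide, a three-membered ring of two carbons and one oxygen, and a carboxylic acid. The bonds change alike in the two members. Three bonds stand on the right-hand side that the left-hand side lacks: C6-O1 and C9-O1, which close the ring, and H1-O10, which puts the hydrogen on the acid. Two bonds are gone: O1-H1 and O1-O3. C6-C9 drops to a single bond. C7-O10 also drops to a single bond, and O3-C7 rises to a double bond, so the carbonyl oxygen of the acid as drawn is O3.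

The changed group sits directly on C9 on both sides. On the left-hand side, C9 is the alkene carbon that bears the group, and on the right-hand side it is the ring carbon that bears it, with C6 as the ring's methylene. The pentafluoroethyl group is joined to C9 through a carbon, the methoxycarbonyloxy group through an oxygen. C9 is an atom whose bonds change, so the group stands on a reacting atom.

For both members the reaction energy is taken between the separate, relaxed molecules of the two sides, right-hand side less left-hand side; reactants and products keep their gas-phase structures, and the solvent model is applied to these in a single-point calculation; lower means further towards the negative; at 1.0 kcal/mol or less apart, two reaction energies are too close to call; the four reaction energies are electronic energies, computed at B3LYP-D3(BJ)/def2-SVP.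

In the gas phase, -46.1 kcal/mol is computed as the reaction energy of the pentafluoroethyl member, -48.0 kcal/mol as that of the methoxycarbonyloxy member; the difference comes to 1.9 kcal/mol, and the lower value belongs to the methoxycarbonyloxy member.

In a conductor-like polarizable continuum model of toluene the pentafluoroethyl member shows a reaction energy of -47.4 kcal/mol, the methoxycarbonyloxy member one of -49.5 kcal/mol, so that the methoxycarbonyloxy member lies 2.1 kcal/mol lower.

On paper, the methoxycarbonyloxy member's reaction forwards and the pentafluoroethyl member's backwards add up to an exchange, whose energy is the methoxycarbonyloxy member's reaction energy less the pentafluoroethyl member's.

Putting the conductor-like model of toluene in place of the gas phase shifts the pentafluoroethyl member's reaction energy by -1.3 kcal/mol and the methoxycarbonyloxy member's by -1.5 kcal/mol; the difference between the two changes by 0.2 kcal/mol, from -1.9 kcal/mol to -2.1 kcal/mol.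

For this class the count runs over 570 pairs, which draw on 412 reactions: 0.2 kcal/mol is the median size of a difference's change, 1.5 kcal/mol that of a reaction energy's shift; in eight pairs out of ten the change is 0.5 kcal/mol or less; for the 314 pairs that can be ranked in the gas phase, the ranking in the conductor-like model of toluene is the same in 302, reversed in none and too close to call in 12; this pair was itself counted.

For one more pair from the class, estimate the difference in the conductor-like model of toluene by the one in the gas phase; eight times out of ten the two lie within 0.5 kcal/mol; the lower member stays the lower in 302 of 314 pairs that can be ranked; one reaction energy alone shifts by 1.5 kcal/mol in the median, at least double the 0.2 kcal/mol of a difference; the counts compare one setting with the other and give no verdict on the continuum model.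

Held against that rule, this pair's difference changes by 0.2 kcal/mol, within the rule's 0.5 kcal/mol; in the gas phase as in the conductor-like model of toluene, the lower reaction energy belongs to the methoxycarbonyloxy member.

How often such an estimate holds was counted on some computed cases of the class; for further cases it may hold less often.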